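The hydrogen member is drawn as `C[C:3]1(C)[CH:6]=[CH:5][CH:2]=[CH:8][S:1]1>>C[C:3](C)=[CH:6]/[CH:5]=[CH:2]\[CH:8]=[S:1]`, and the acetyl member as `CC(=O)[C:6]1=[CH:5][CH:2]=[CH:8][S:1][C:3]1(C)C>>CC(=O)[C:6](/[CH:5]=[CH:2]\[CH:8]=[S:1])=[C:3](C)C`. The pair shown is made of two reactions of a single class: from left to right as drawn, a six-electron ring opening of a 2H-thiopyran, in which the bond from sulfur to the saturated ring carbon breaks, to an open-chain thiocarbonyl compound with a cis middle double bond each time.

Both members have the same kind of left-hand side: a six-membered ring of one sulfur atom and five carbon atoms, with two methyl groups on the saturated ring carbon. Read round the ring, the labelled atoms stand in the order S1, C3, C6, C5, C2, C8, and C8 is bonded to S1. The double bonds drawn in the ring are C6-C5 and C2-C8. The right-hand side of each reaction is an open chain, with S1 at one end, bonded to C8, and C3 with its two methyl groups at the other. The changes in the bonds are the same in both members. S1-C3 breaks, so the ring is gone. C3-C6, C5-C2 and S1-C8 each rise to a double bond, while C6-C5 and C2-C8 each drop to a single bond. The one group that is changed stands on C6: the hydrogen member has a hydrogen atom there, the acetyl member an acetyl group. On the left-hand side, C6 is a ring atom next to C3, an end of the bond that breaks. On the right-hand side, C6 lies in the chain between C3 and C5. On both sides the group therefore sits directly on an atom whose bonds change.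

Only the medium changes; the reaction energies stay electronic and at B3LYP-D3(BJ)/def2-SVP; in the solvent model no structure is relaxed again: reactants and products stand as optimised in the gas phase; right-hand side less left-hand side, taken between the reactant and the product, each at its lowest located minimum: that is either member's reaction energy; lower means more negative or less positive, and a lower member is named only where the two differ by more than 1.0 kcal/mol. In the gas phase, 10.9 kcal/mol is computed as the reaction energy of the hydrogen member, 18.7 kcal/mol as that of the acetyl member: a difference of 7.8 kcal/mol, and the hydrogen member lies lower. For the reaction energy in a conductor-like polarizable continuum model of toluene the calculation returns 9.6 kcal/mol for the hydrogen member and 17.9 kcal/mol for the acetyl member; the difference comes to 8.3 kcal/mol, and the lower value belongs to the hydrogen member. Subtracting the hydrogen member's reaction energy from the acetyl member's gives the energy of a formal exchange: the acetyl member's reaction forwards, the hydrogen member's backwards. As the medium changes, the hydrogen member's reaction energy shifts by -1.3 kcal/mol, the acetyl member's by -0.8 kcal/mol: the difference goes from +7.8 kcal/mol to +8.3 kcal/mol, a change of 0.5 kcal/mol. For 222 pairs from 205 reactions of the class, signs aside, the median is 0.7 kcal/mol for a reaction energy's shift and 0.3 kcal/mol for a difference's change, and 0.6 kcal/mol bounds the change in eight pairs out of ten; for the 181 pairs that can be ranked in the gas phase, the ranking in the conductor-like model of toluene is the same in 177, reversed in none and too close to call in 4; this pair is part of that count. Looking ahead to the next pair of this class, the difference in the gas phase is kept as the estimate in the conductor-like model of toluene, with 0.6 kcal/mol either way covering eight cases out of ten; in 177 of the 181 ranked pairs the lower member stays the same; single reaction energies are shifted at least twice as much, 0.7 kcal/mol against 0.3 kcal/mol in the median; the 0.6 kcal/mol reflects how the differences scatter, not how accurate the continuum model is. Held against that rule, this pair's difference changes by 0.5 kcal/mol, within the rule's 0.6 kcal/mol; and the hydrogen member keeps the lower reaction energy from the gas phase to the conductor-like model of toluene.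

How often such an estimate holds was counted on some computed cases of the class; for further cases it may hold less often.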